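`C1CC[S:4]C1.CCC[CH2:5][Br:6]`

S4 has two methylene groups on it, and both belong to one ring. That ring has five atoms. C5 is a methylene end. It carries Br6 and a propyl chain, and its other two neighbours are hydrogens. No branch sits on S4 or on C5. That is the whole cast, so I write the step down.

`C1CC[S:4]C1.CCC[CH2:5][Br:6]>>CCC[CH2:5][S+:4]1CCCC1.[Br-:6]`

I compare the two sides. On the left S4 has two carbon neighbours and no charge. On the right it has three carbon neighbours and a positive formal charge. Br6 stands alone on the right as an anion. So I commit: S4-C5 forms and C5-Br6 breaks.

The step drawn here, read from left to right, is a bimolecular alkylation of a sulfide by an alkyl halide to a sulfonium salt.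

I turn to what a forecaster expected from these structures alone. It thought the approach to C5 would be easy. It expected bromide to be a good leaving group. The forecaster reasoned that a neutral sulfur partner would have to build up charge on the way to the saddle point. The forecaster assumed the continuum would stabilize that charge only in part, and it expected that shortfall to set the height of the barrier. At the far end the forecaster pictured separated ions. It reasoned that the continuum would recover only part of the price of separating a cation and an anion. It expected the step to end uphill.

Now I need real energies, and I fix the convention. What follows is electronic energy at ωB97M-V/def2-TZVP on geometries from B3LYP-D3(BJ)/ma-def2-SVP (with p functions on hydrogen) in a conductor-like polarizable continuum model of acetonitrile wherever nothing else is named, with each barrier counted from the separated molecules; the geometries were optimised in that medium too.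

I start with the climb. For it I take a 16.4 kcal/mol barrier in electronic energy above the separated molecules at ωB97M-V/def2-TZVP//B3LYP-D3(BJ)/ma-def2-SVP (with p functions on hydrogen) in a conductor-like polarizable continuum model of acetonitrile. On that height, the blind forecast of 22.0 kcal/mol for the barrier in electronic energy above the separated molecules at ωB97M-V/def2-TZVP//B3LYP-D3(BJ)/ma-def2-SVP (with p functions on hydrogen) in a conductor-like polarizable continuum model of acetonitrile lies 5.6 kcal/mol over the calculated value.

Next I ask where the count begins. The same saddle point carries a 19.4 kcal/mol barrier in electronic energy above the complex of the two partners at ωB97M-V/def2-TZVP//B3LYP-D3(BJ)/ma-def2-SVP (with p functions on hydrogen) in a conductor-like polarizable continuum model of acetonitrile.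

How far apart do the two zeros lie? Counted from the complex of the two partners the barrier in electronic energy at B3LYP-D3(BJ)/ma-def2-SVP (with p functions on hydrogen) in a conductor-like polarizable continuum model of acetonitrile is 3.9 kcal/mol higher than counted from the separated molecules. The depth of the complex is no sharp number here: in a double-zeta basis close partners borrow each other's basis functions, and that lowers both the complex and the transition state by a few kcal/mol against the separated molecules.

I leave the zero there and turn to the method. I keep the structures fixed and change only how the energy is evaluated. On the geometries optimised at B3LYP-D3(BJ)/ma-def2-SVP (with p functions on hydrogen), the saddle point's and those of the minima on both sides, the barrier in electronic energy above the separated molecules in a conductor-like polarizable continuum model of acetonitrile comes to 10.0 kcal/mol at B3LYP-D3(BJ)/ma-def2-SVP (with p functions on hydrogen), 10.5 kcal/mol at B3LYP-D3(BJ)/def2-TZVP, 13.6 kcal/mol at PBE0-D3(BJ)/def2-TZVP and 16.4 kcal/mol at ωB97M-V/def2-TZVP.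

One question remains: where does the step lead? I write down a reaction energy in electronic energy between the minima at the two ends of the path at ωB97M-V/def2-TZVP//B3LYP-D3(BJ)/ma-def2-SVP (with p functions on hydrogen) in a conductor-like polarizable continuum model of acetonitrile that comes to -11.5 kcal/mol. Beside it stands a reaction energy in electronic energy between the minima at the two ends of the path at B3LYP-D3(BJ)/ma-def2-SVP (with p functions on hydrogen) in a conductor-like polarizable continuum model of acetonitrile that comes to -11.9 kcal/mol. Then comes a reaction energy in electronic energy between the separate, relaxed molecules of the two sides at ωB97M-V/def2-TZVP//B3LYP-D3(BJ)/ma-def2-SVP (with p functions on hydrogen) in a conductor-like polarizable continuum model of acetonitrile that comes to -8.1 kcal/mol. The blind forecast of 4.0 kcal/mol for the reaction energy in electronic energy between the separate, relaxed molecules of the two sides at ωB97M-V/def2-TZVP//B3LYP-D3(BJ)/ma-def2-SVP (with p functions on hydrogen) in a conductor-like polarizable continuum model of acetonitrile lies 12.1 kcal/mol over the calculated value.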